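I read the drawing: `COc1ccc([C:5]2=[CH:6][C@@H:7]3O[C@H:3]2[CH:4]=[CH:8]3)cc1>>COc1ccc(-[c:5]2[cH:6][cH:7]o[cH:3]2)cc1.[CH:8]#[CH:4]`. C5 carries the methoxyphenyl group and is double-bonded to C6. C3 stands next to C5, and C7 stands next to C6. An oxygen bridges C3 and C7. C4 and C8, double-bonded to each other, form the unsubstituted bridge between those same two atoms. C7-C8 and C3-C4 break. C4 and C8 leave as `C#C`. C3, C5, C6, C7 and the oxygen remain in the five-membered ring of `COc1ccc(-c2ccoc2)cc1`.

As drawn, from left to right, this step is a retro-Diels-Alder loss of an alkyne from a 7-oxanorbornadiene to a furan.

The forecaster pictured the oxygen bridge as pinched. The forecaster reasoned that both bonds would break at once. It thought the methoxyphenyl group would ease the saddle point slightly. It argued that expelling a fragment with a triple bond would be harder than expelling an alkene. The forecaster concluded that relief at the bridge and the gain from the furan would outweigh the two lost sigma bonds. The step should therefore release energy overall.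

Now I commit to numbers. Barriers are counted from the reactant at its lowest located minimum; unless something else is named they are given in electronic energy, in the gas phase, at ωB97M-V/def2-TZVP//B3LYP-D3(BJ)/def2-SVP. The calculation finds a barrier in electronic energy above the reactant at its lowest located minimum at ωB97M-V/def2-TZVP//B3LYP-D3(BJ)/def2-SVP in the gas phase that comes to 42.0 kcal/mol. As for the height of the saddle point, the blind forecast of 30.0 kcal/mol for the barrier in electronic energy above the reactant at its lowest located minimum at ωB97M-V/def2-TZVP//B3LYP-D3(BJ)/def2-SVP in the gas phase lies 12.0 kcal/mol under the calculated value.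

I take the kinds of energy one at a time. Zero-point energy is the next kind, and I write down a barrier in electronic energy with zero-point energy above the reactant at its lowest located minimum at ωB97M-V/def2-TZVP//B3LYP-D3(BJ)/def2-SVP in the gas phase that comes to 38.8 kcal/mol. Enthalpy brings me to a barrier in enthalpy above the reactant at its lowest located minimum at ωB97M-V/def2-TZVP//B3LYP-D3(BJ)/def2-SVP in the gas phase that comes to 39.4 kcal/mol. Free energy comes next, with a barrier in free energy (harmonic, 1 atm) above the reactant at its lowest located minimum at ωB97M-V/def2-TZVP//B3LYP-D3(BJ)/def2-SVP in the gas phase that comes to 38.2 kcal/mol.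

Now the soft vibrations. The treatment of low modes after Grimme gives each vibration an entropy between that of a harmonic oscillator and that of a free rotor, nearer the rotor the softer the vibration, while zero-point energy and enthalpy stay harmonic. Applying it, I reach a barrier in free energy (low modes after Grimme, 1 atm) above the reactant at its lowest located minimum at ωB97M-V/def2-TZVP//B3LYP-D3(BJ)/def2-SVP in the gas phase that comes to 38.2 kcal/mol. I change the standard state and note a barrier in free energy (harmonic, 1 M) above the reactant at its lowest located minimum at ωB97M-V/def2-TZVP//B3LYP-D3(BJ)/def2-SVP in the gas phase that comes to 38.2 kcal/mol. Its counterpart is a barrier in free energy (low modes after Grimme, 1 M) above the reactant at its lowest located minimum at ωB97M-V/def2-TZVP//B3LYP-D3(BJ)/def2-SVP in the gas phase that comes to 38.2 kcal/mol.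

Where does the count begin? Up to here it began at the reactant's lowest minimum. The minimum at the reactant end of the path is a starting point of its own, and from there I have a barrier in electronic energy above the minimum at the reactant end of the path at ωB97M-V/def2-TZVP//B3LYP-D3(BJ)/def2-SVP in the gas phase that comes to 41.8 kcal/mol.

Now I go to where the step leads. The path ends with a reaction energy in electronic energy between the minima at the two ends of the path at ωB97M-V/def2-TZVP//B3LYP-D3(BJ)/def2-SVP in the gas phase that comes to 13.0 kcal/mol. I also note a reaction energy in electronic energy between the minima at the two ends of the path at B3LYP-D3(BJ)/def2-SVP in the gas phase that comes to 11.3 kcal/mol. The products give a reaction energy in electronic energy between the separate, relaxed molecules of the two sides at ωB97M-V/def2-TZVP//B3LYP-D3(BJ)/def2-SVP in the gas phase that comes to 16.7 kcal/mol. The blind forecast of -9.0 kcal/mol for the reaction energy in electronic energy between the separate, relaxed molecules of the two sides at ωB97M-V/def2-TZVP//B3LYP-D3(BJ)/def2-SVP in the gas phase lies 25.7 kcal/mol under the calculated value.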